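Which bonds change in the step `COC(=O)c1ccc([S@:6]([CH2:2][CH:5]=[CH2:8])=[O:7])cc1>>COC(=O)c1ccc([S:6][O:7][CH2:8][CH:5]=[CH2:2])cc1`, and what barrier does it have? The bond to be made is C8-O7, and the bond to be broken is C2-S6. As drawn, from left to right, this step is a [2,3]-sigmatropic rearrangement of an allylic sulfoxide or selenoxide (the Mislow-Evans type). The reactant is a sulfoxide. Its sulfur, S6, carries three groups as drawn: the oxygen O7 by a double bond, the methylene carbon C2 of an allyl group, and a benzene ring. That ring bears a methyl ester group at the position para to sulfur, and neither the ring nor the ester takes part in any bond change. S6 is drawn as a stereocentre with a defined configuration. The allyl group is unsubstituted: C2 is joined to the methine carbon C5, and C5 is joined by a double bond to the terminal methylene carbon C8, which carries two hydrogens and nothing else. O7 and C8 are the two ends of the chain O7, S6, C2, C5, C8, and at the saddle point these reacting atoms form a ring of five atoms. The product, `[CH2:2]=[CH:5][CH2:8][O:7][S:6]c1ccc(C(=O)OC)cc1`, is a sulfenate ester. Its new bond is C8-O7: O7 now links S6 to C8, S6 bears two groups, O7 and the benzene ring, and S6 is no longer a stereocentre. S6-O7 drops to a single bond, C8-C5 drops to a single bond, and C5-C2 rises to a double bond, which leaves C2 as the terminal methylene carbon of the new allyl group. Electronic energies in the gas phase, barriers from the reactant at its lowest located minimum; both levels on geometries from B3LYP-D3(BJ)/def2-SVP. From B3LYP-D3(BJ)/def2-SVP to B3LYP-D3(BJ)/def2-TZVP this step's barrier goes from 10.9 kcal/mol to 17.1 kcal/mol: by +6.2 kcal/mol. The class's own record, 99 steps computed alike: a median move of +5.9 kcal/mol, eight of ten from +2.4 kcal/mol to +7.2 kcal/mol: this step lies inside that span. What to allow for on a next step of this class computed alike: 3.5 kcal/mol around the barrier at B3LYP-D3(BJ)/def2-SVP with the class's median added, as in eight of ten or more of these steps. For this step the sum is 16.8 kcal/mol and the barrier at B3LYP-D3(BJ)/def2-TZVP 17.1 kcal/mol: 0.3 kcal/mol apart, within the allowance; without the median added the miss is 6.2 kcal/mol; this step is one of the 99 steps counted.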